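`[Pd+:6]([c:4]1c2ncn([C@@H]3C[C@H](CO)[C@H](O3)CO)c2ncn1)(<-[OH:3][B-:5](O)([c:2]1ccc(cc1)F)O)<-[P:1](c1ccccc1)(c1ccccc1)c1ccccc1`

The bond that forms and the bond that breaks both sit on one aryl carbon, C2, in this palladium complex of a purine nucleoside: `[Pd+:6]([c:4]1c2ncn([C@@H]3C[C@H](CO)[C@H](O3)CO)c2ncn1)(<-[OH:3][B-:5](O)([c:2]1ccc(cc1)F)O)<-[P:1](c1ccccc1)(c1ccccc1)c1ccccc1>>[Pd:6](<-[OH:3][B:5](O)O)(<-[P:1](c1ccccc1)(c1ccccc1)c1ccccc1)([c:4]1ncnc2c1ncn2[C@@H]1C[C@H](CO)[C@@H](CO)O1)[c:2]1ccc(F)cc1`. Pd6-C2 forms and C2-B5 breaks. Pd6 carries the purine ring through C4 and holds O3, the oxygen on B5. The phosphine is triphenylphosphine, bound through P1. B5 carries C2 of the fluorophenyl ring, O3 and hydroxyl groups, and that fluorophenyl ring is the group that moves. The step is a transmetalation from a bound boronate. The sugar ring, with its hydroxymethyl arms, hangs from a purine nitrogen. Behind both geometries and energies stands a neural network potential, OrbMol v2. At the end of the arrow, Pd6 holds both carbon groups, the phosphine and O3, and B5 keeps only its oxygens.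

The sketch leaves some questions open. Does the moving ring touch palladium before it leaves boron? The drawing leaves it out, but C2 bridges B5 and Pd6 from the start. Now follow that ring across. Pd6-C2 moves from 2.29 Å in the form it leaves to 2.15 Å at the transition state and to 2.04 Å in the form it reaches. C2-B5 is 1.66 Å in the form it leaves and 2.00 Å at the transition state. Meanwhile, what do the groups that stay on palladium do? Pd6-O3 is 2.12 Å in the form it leaves and 2.15 Å at the saddle. In the form it leaves Pd6-C4 is 1.96 Å, at the saddle point 1.95 Å, in the form it reaches 1.95 Å. Which atoms face each other across Pd6 at the top of the step? At the transition state the four atoms on Pd6 pair off, C2 across from P1 and O3 across from C4. The angle P1-Pd6-C2 passes from 177° at the saddle to 174° in the form it reaches. And what becomes of the boron centre as the ring departs? The total of the angles between the oxygens at B5 goes from 329° in the form it leaves to 341° at the saddle point and to 360° in the form it reaches. The potential was trained to match ωB97M-V/def2-TZVPD.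

Now for the energy profile of the step. The measure is gas-phase electronic energy, from the starting form, except where stated. The forward move costs an 11.7 kcal/mol barrier in electronic energy. The barrier is that of one starting conformer. Alongside it we have 11.3 kcal/mol as the free energy of activation at 298 K (low modes after Grimme). The profile also holds a barrier of 13.5 kcal/mol in electronic energy for the way back. The second minimum sits 1.8 kcal/mol below the first in electronic energy. In free energy at 298 K the end lies at -2.8 kcal/mol against the start. No further arrangement of the groups round palladium was computed.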